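One isopropyl group sits on each ketene, and the drawing tells you at once which carbon holds it: `CC(C)[CH:9]=[C:3]=O.CC(C)[CH:5]=[C:1]=O>>CC(C)[C@@H:9]1[C:3](=O)[C@@H:5](C(C)C)[C:1]1=O`. As drawn, from left to right, this step is a [2+2] cycloaddition of two ketenes to a cyclobutane-1,3-dione.

Both starting molecules are the same ketene, drawn twice with different labels. In the copy labelled C9 and C3, C9 bears an isopropyl group and one hydrogen and is double-bonded to C3, and C3 carries a doubly bonded oxygen and nothing else. The other copy repeats this: C5 bears the isopropyl group and one hydrogen, and C1 carries the oxygen. The four carbons where the bonding changes therefore come in two kinds. C9 and C5 each hold an isopropyl group, and C3 and C1 each hold an oxygen. The isopropyl group is attached through its branching carbon, which holds two methyl groups and a hydrogen, so that branch point stands directly next to C9 and directly next to C5.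

Now the bonds. Two bonds form. C9-C1 forms between the isopropyl-bearing carbon of one ketene and the oxygen-bearing carbon of the other. C3-C5 forms the opposite way round, between the oxygen-bearing carbon of the first ketene and the isopropyl-bearing carbon of the second. C9-C3 drops to a single bond, and C5-C1 drops to a single bond. The carbon-oxygen double bonds stand on both sides of the arrow, and each isopropyl group stays on its carbon. The product holds every atom of the two ketenes.

The product's ring has four members, all carbon. Going round it from C9, you meet C3, then C5, then C1, and then C9 again. C9 sits between the two carbonyl carbons C3 and C1, and C5 sits between the same two. The drawn product carries stereo marks at C9 and C5, and each of these carbons still holds one hydrogen. That is the whole change on the drawing: two new carbon-carbon bonds between two copies of one ketene.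

How far a bond has come means the share that it has made of its change in Wiberg bond order between the path's two ends; energies are electronic, at B3LYP-D3(BJ)/def2-SVP, in the gas phase, counted from the complex of the two partners. This step's barrier is 17.8 kcal/mol and its reaction energy -27.5 kcal/mol. The saddle point in numbers: C9-C1 1.70 Å (bond order 0.67) and C3-C5 2.70 Å (bond order 0.14). On the mean the two forming bonds have come 43% of their way at the saddle point; the 68 steps of its class computed alike show a median of 39%, eight of ten between 29% and 47%: this step lies inside that span. These steps split at their median reaction energy, -27.8 kcal/mol: the more downhill half has its saddle points at a median of 33%, the other half at 43%: in this class the bonds have come less far at the saddle points of the more downhill steps; this step is of the less downhill half. Its class beside two others computed alike, in the order of their median reaction energies; each gives that median and the median of how far the bonds have come at the saddle points: a 1,3-dipolar cycloaddition of a nitrile sulfide to an alkene, 410 steps: -33.6 kcal/mol, 27%; this step's class, 68 steps: -27.8 kcal/mol, 39%; a loss of carbon monoxide from a furan-2,3-dione to an alpha-oxoketene, 158 steps: +18.8 kcal/mol, 69%. Over the steps of this step's class the bond in C9-C1's place is the further along at the saddle point in 99 of every 100, the one in C3-C5's place in 1; in 0 the two are level or no call can be made; in this step C9-C1 is the further along. At the more reliable ωB97M-V/def2-TZVP the median reaction energy for the 1,3-dipolar cycloaddition of a nitrile sulfide to an alkene would be about -44 kcal/mol in place of -33.6 kcal/mol.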